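`O=[C:4]=[CH:1]Br.N#Cc1cccc([CH:8]=[O:2])c1`

Bromine and one hydrogen sit on C1 of the ketene `O=[C:4]=[CH:1]Br`. C1 is doubly bonded to C4, the central carbon of the chain, and C4 holds the terminal oxygen by another double bond, which leaves C4 with no hydrogen and no other substituent. The other reactant is the aldehyde `N#Cc1cccc([CH:8]=[O:2])c1`, in which C8 bears one hydrogen and an aryl ring and is doubly bonded to O2. A cyano group stands on that ring, meta to the aldehyde group, with one ring carbon between the two substituents. The aryl ring and the cyano group pass into the product unchanged as drawn. The reaction as drawn is `O=[C:4]=[CH:1]Br.N#Cc1cccc([CH:8]=[O:2])c1>>N#Cc1cccc([C@@H:8]2[C@@H:1](Br)[C:4](=O)[O:2]2)c1`.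

Reading across the arrow with the labels, C1 of the ketene ends up bonded to C8 of the aldehyde, and C4 ends up bonded to O2. Two bonds form in this step, C1-C8 and C4-O2. C1-C4 drops to a single bond, and C8-O2 drops to a single bond. No bond breaks as drawn: every atom of both reactants stays in the one product. The product is a lactone with a four-membered ring of three carbons and one oxygen. Around that ring run C8, C1, C4 and O2 in turn, and O2 is bonded to C8 to complete it. The terminal oxygen stays doubly bonded to C4 and forms the lactone carbonyl group. The bromine stays on C1, which keeps its hydrogen, and the substituted aryl ring stays on C8, which also keeps its hydrogen. C1 and C8 thereby each carry four different groups, and the drawn product fixes the configuration at both stereocentres.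

No structure was relaxed in a solvent: each number there rests on single points at the gas-phase geometries and is set against the gas phase; energies are electronic, at B3LYP-D3(BJ)/def2-SVP, the barrier counted from the complex of the two partners; 0.5 kcal/mol or less counts as about the same. The calculation gives this step a barrier of 18.8 kcal/mol in the gas phase. For acetonitrile, the conductor-like model lowers the barrier by 4.0 kcal/mol; SMD lowers it by 4.8 kcal/mol. For toluene, the conductor-like model lowers the barrier by 1.9 kcal/mol; SMD lowers it by 2.2 kcal/mol. Of the two solvents in the conductor-like model, acetonitrile gives the lower barrier, by 2.1 kcal/mol. Charges are IAO charges. The labelled atoms are C1 and C4 of the ketene and C8 and O2 of the aldehyde: at them C1-C8 and C4-O2 form, and C1-C4 and C8-O2 each drop to a single bond. The labelled atoms bear 0.16 e less charge, whatever its sign, at the transition state than at the reactant end of the path. In every 100 steps computed alike whose labelled atoms bear over 0.10 e less charge, signs aside, at the transition state, acetonitrile in the conductor-like model lowers the barrier in 31, raises it in 33 and leaves it about the same in 36: this step belongs to the 31 with the lower barrier; in SMD acetonitrile lowers this step's barrier.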